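Let us put both partners on the board and read what is drawn. The first is `COc1ccc([C:1]#[N+:2][CH2-:7])cc1`. C1 carries the aryl ring, which has a methoxy group at the position opposite C1; C1 is triply bonded to N2, which bears the formal positive charge, and N2 holds the methylene end C7 with the formal negative charge. The second partner is `CS[C:9]#[CH:6]`. Its alkyne has two different ends: C9 carries the methylsulfanyl group, and C6 carries only a hydrogen.

The product is `COc1ccc([C:1]2=[N:2][CH2:7][CH:6]=[C:9]2SC)cc1`. In it C1 is joined to C9 and C7 is joined to C6, so a ring of five atoms has closed, and the aryl group and the methylsulfanyl group end up on neighbouring ring carbons. Two bonds form: C1-C9 is a new bond, and C7-C6 is a new bond. The alkyne bond C9-C6 drops to a double bond in the drawing, and so does the triple bond C1-N2. Nothing is drawn as breaking.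

What do we want to know? How high is the climb? Where on the path does the top lie? How does each of the two new bonds stand as we walk from one end to the other?

Two conventions go up in the corner of the board. For the bonds, by bond order is meant the Wiberg bond order in the IAO basis, by charge the IAO charge. For the energies, unless something else is named, an energy here is an electronic energy at B3LYP-D3(BJ)/def2-SVP in the gas phase, and a barrier is counted from the complex of the two partners.

We start at the reactant end and look at the two gaps between the partners, the one at the aryl-bearing carbon and the one at the methylene end. In the calculation, 2% into the stretch of the path in which the bonds change, the electronic energy at B3LYP-D3(BJ)/def2-SVP in the gas phase stands at 3.4 kcal/mol above the complex of the two partners; C1-C9 is 2.74 Å long (bond order 0.06), C7-C6 is 2.75 Å long (0.07).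

Next we ask for the top of the path. As for its place, the transition state lies at 24% of the stretch of the path in which the bonds change. With the bond changes as the yardstick, judged by how far the bond changes have come, the transition state is early. The computed path has a barrier in electronic energy above the complex of the two partners at B3LYP-D3(BJ)/def2-SVP in the gas phase that comes to 5.9 kcal/mol. Single points on the same geometries give a barrier in electronic energy above the complex of the two partners at ωB97M-V/def2-TZVP//B3LYP-D3(BJ)/def2-SVP in the gas phase that comes to 7.4 kcal/mol.

Does anything interrupt the walk beyond the top, a resting place between the two closures? On that, the path runs in one stage.

Now the two new bonds, each with its own midpoint. For the bond at the methylene end, C7-C6 reaches half of its change at 42% of the stretch of the path in which the bonds change. For the bond at the aryl-bearing carbon, C1-C9 reaches half of its change at 54% of that stretch.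

Last, we move toward the product end and look again at the same two distances, and at where the energy stands once the ring is taking its drawn form. There, 75% into the stretch of the path in which the bonds change, the electronic energy at B3LYP-D3(BJ)/def2-SVP in the gas phase stands at 40.5 kcal/mol below the complex of the two partners; C1-C9 is 2.05 Å long (bond order 0.74), C7-C6 is 1.60 Å long (0.94).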